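In `CC(C)C[C@@H:5]([CH:6]=[CH2:9])[N+:8](C)(C)[O-:1]>>CC(C)C/[CH:5]=[CH:6]\[CH2:9][O:1][N:8](C)C`, C9-O1 forms and C5-N8 breaks. As drawn, from left to right, this step is a [2,3]-Meisenheimer rearrangement of an allylic amine oxide. The reactant `[CH2:9]=[CH:6][C@H:5](CC(C)C)[N+:8](C)(C)[O-:1]` is an amine oxide: N8 carries two methyl groups and the formal positive charge, and O1, bound to N8, holds the formal negative charge. The remaining partner of N8 is C5, a stereocentre that also bears one hydrogen, an isobutyl group and a vinyl group made up of C6 and C9, with C9 as its methylene end. The product `CC(C)C/[CH:5]=[CH:6]\[CH2:9][O:1][N:8](C)C` is an uncharged hydroxylamine whose O1 carries the allyl chain through C9, and its N8 bears the two methyl groups and O1. C5 has no stereocentre in this structure. C6-C5 rises to a double bond, and C9-C6 drops to a single bond. That double bond is drawn cis, with the isobutyl group on C5 and C9 on C6 standing on the same side.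

A solvent model enters by single points alone, on the geometries optimised in the gas phase; all barriers rest on electronic energies from B3LYP-D3(BJ)/def2-SVP; every barrier is taken from the reactant at its lowest located minimum. For this step a barrier of 13.2 kcal/mol in the gas phase stands beside one of 16.0 kcal/mol in a conductor-like polarizable continuum model of toluene, a shift of +2.8 kcal/mol with the change of medium. With 45 steps of this class counted, the median shift of the barrier is +2.4 kcal/mol; eight of ten lie between +1.0 kcal/mol and +3.2 kcal/mol; this step is one of the counted; it lies within that span. For a further step that belongs to this class, add 2.4 kcal/mol to the value in the gas phase, and the result estimates that step's barrier in the conductor-like model of toluene; the margin that goes with the estimate is 1.4 kcal/mol, the span's greatest distance from the median; such a margin leaves the continuum model's own error aside; the margin of this class is larger than half of its median shift (1.4 kcal/mol against 2.4 kcal/mol): in eight of ten counted steps the barrier shifts the same way, by +1.0 kcal/mol at one end and +3.2 kcal/mol at the other. Taking this step as the case, 13.2 kcal/mol plus 2.4 kcal/mol is 15.6 kcal/mol; the calculation in the conductor-like model of toluene gives 16.0 kcal/mol, a distance of 0.4 kcal/mol, inside the margin; had nothing been added, 2.8 kcal/mol would lie between the two. With the geometries unchanged, a better level, ωB97M-V/def2-TZVP, gives this step a gas-phase barrier of 24.5 kcal/mol.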